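At the reactant end of the path stands one molecule, `CC(N)(N)/C=[C:1](/[C:7](O)=[O:5])[CH3:4]`. The alkene carbon C1 carries two groups that matter here: the carboxylic acid group, attached through C7, and a methyl group, whose carbon is C4. The acid carbon C7 bears a hydroxyl group and the carbonyl oxygen O5. One hydrogen of the methyl group is H4. The products are `[H]/[O+]=[C-:7]\[OH:5]`, a dihydroxycarbene drawn with separated charges, and the allene `CC(N)(N)C=[C:1]=[CH2:4]`. Reading one side against the other gives the list of changes. O5-H4 forms, so that the former carbonyl oxygen ends as a hydroxyl oxygen. C4-H4 breaks, and C7-C1 breaks, which releases the acid carbon with its two oxygens as a separate fragment. C7-O5 drops to a single bond, the bond from C7 to the original hydroxyl oxygen rises to a double bond in the carbene as drawn, and C4-C1 rises to a double bond, which gives C1 its two cumulated double bonds. The atoms C1, C4, H4, O5 and C7 close a ring of five atoms at the transition state.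

Three questions are open. Does the hydrogen leave carbon and arrive at oxygen in one motion, or is there a gap between the two events? Where on the path does the transition state lie? How high is the barrier?

Two conventions are needed for what comes next. On the bonds, by bond order is meant the Wiberg bond order in the IAO basis, by charge the IAO charge. On the energies, what follows is electronic energy at B3LYP-D3(BJ)/def2-SVP in the gas phase wherever nothing else is named, with each barrier counted from the minimum at the reactant end of the path.

The things to watch at any point of the path are the distance from H4 to O5, the bond that H4 still has to C4, and the link between C1 and the acid carbon. The calculation gives a point in the opening part of the stretch: 24% into the stretch of the path in which the bonds change, the electronic energy at B3LYP-D3(BJ)/def2-SVP in the gas phase stands at 51.7 kcal/mol above the minimum at the reactant end of the path; O5-H4 is 1.80 Å long (bond order 0.05), C7-C1 is 1.97 Å long (0.78), C4-H4 is 1.12 Å long (0.88).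

The next thing to look at is the position of H4 between its two partners, and with it the saddle point. For the hydrogen transfer the calculation finds that along the path C4-H4 and O5-H4 change together. As for the saddle point, the transition state comes at 63% of the stretch of the path in which the bonds change.

The height of that saddle point is the third question. The calculation gives a barrier of 92.8 kcal/mol in electronic energy above the minimum at the reactant end of the path at B3LYP-D3(BJ)/def2-SVP in the gas phase. A single-point energy on the same geometries gives a barrier of 92.2 kcal/mol in electronic energy above the minimum at the reactant end of the path at ωB97M-V/def2-TZVP//B3LYP-D3(BJ)/def2-SVP in the gas phase.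

What remains is the product end, where the separation of the two fragments and the new oxygen-hydrogen bond are to be read: 98% into the stretch of the path in which the bonds change, the electronic energy at B3LYP-D3(BJ)/def2-SVP in the gas phase stands at 89.0 kcal/mol above the minimum at the reactant end of the path; O5-H4 is 0.99 Å long (bond order 0.75), C7-C1 is 2.57 Å long (0.08), C4-H4 is 1.94 Å long (0.07).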